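What does "the barrier" of the step `C1CC([C:1]#[C:8][CH2:7][S:9][CH:6]=[CH2:4])C1>>C1CC([C:1]([CH2:4][CH:6]=[S:9])=[C:8]=[CH2:7])C1` come to, and how does the number depend on where the count starts and on the level of theory?

The cyclobutyl group sits on the alkyne carbon C1. The other alkyne carbon, C8, carries the methylene C7, which is bonded to sulfur S9. S9 also carries a vinyl group, with C6 next to sulfur and C4 as its methylene end. C4-C1 forms and S9-C7 breaks, and the reacting atoms make a ring of six atoms at the transition state. C6-S9 rises to a double bond, C7-C8 rises to a double bond, C1-C8 drops from a triple to a double bond and C4-C6 drops to a single bond.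

As drawn, from left to right, this step is a propargyl Claisen-type [3,3]-sigmatropic rearrangement to an allene.

The forecaster reasoned that the carbon-sulfur bond would be long, weak and easily stretched. It reasoned that the large, polarizable sulfur should stabilise the transition state. A barrier somewhat below that of the oxygen analogue would be expected from these two points. The cyclobutyl group should not change the picture much.

For the energy of the step, the forecaster argued that the new carbon-carbon bond should favour the product over the weaker carbon-sulfur bond. Two costs were expected to pull back: an alkyne giving a less stable allene, and a weak carbon-sulfur pi bond in the thioaldehyde. The forecaster concluded that these effects would largely cancel, and that the step would be slightly downhill.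

What follows is electronic energy at ωB97M-V/def2-TZVP on geometries from B3LYP-D3(BJ)/def2-SVP in the gas phase, with each barrier counted from the reactant at its lowest located minimum, wherever nothing else is named.

The calculation gives a barrier that comes to 27.2 kcal/mol above the reactant at its lowest located minimum, in electronic energy at ωB97M-V/def2-TZVP//B3LYP-D3(BJ)/def2-SVP in the gas phase. On the height of the climb, the blind forecast of 28.0 kcal/mol for the barrier in electronic energy above the reactant at its lowest located minimum at ωB97M-V/def2-TZVP//B3LYP-D3(BJ)/def2-SVP in the gas phase lies 0.8 kcal/mol over the calculated value and counts as a hit.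

The count can also begin elsewhere on the path, and the same saddle point then has a barrier that comes to 26.7 kcal/mol above the minimum at the reactant end of the path, in electronic energy at ωB97M-V/def2-TZVP//B3LYP-D3(BJ)/def2-SVP in the gas phase.

Now the level of theory. One set of structures, the saddle point and the minima on both sides as optimised at B3LYP-D3(BJ)/def2-SVP, gives a barrier in electronic energy above the reactant at its lowest located minimum in the gas phase of 21.1 kcal/mol at B3LYP-D3(BJ)/def2-SVP, 21.9 kcal/mol at B3LYP-D3(BJ)/def2-TZVP, 23.1 kcal/mol at PBE0-D3(BJ)/def2-TZVP, 26.6 kcal/mol at ωB97X-D/def2-SVP and 27.2 kcal/mol at ωB97M-V/def2-TZVP. Set against the level of the geometries, from B3LYP-D3(BJ)/def2-SVP to B3LYP-D3(BJ)/def2-TZVP//B3LYP-D3(BJ)/def2-SVP the barrier, counted from the reactant at its lowest located minimum, moves by 0.8 kcal/mol: the two values count as about the same; both barriers are in electronic energy in the gas phase. Next, from B3LYP-D3(BJ)/def2-SVP to PBE0-D3(BJ)/def2-TZVP//B3LYP-D3(BJ)/def2-SVP the barrier, counted from the reactant at its lowest located minimum, rises by 2.0 kcal/mol; both barriers are in electronic energy in the gas phase. Then, from B3LYP-D3(BJ)/def2-SVP to ωB97X-D/def2-SVP//B3LYP-D3(BJ)/def2-SVP the barrier, counted from the reactant at its lowest located minimum, rises by 5.5 kcal/mol; both barriers are in electronic energy in the gas phase.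

The path ends on a reaction energy that comes to -4.4 kcal/mol between the minima at the two ends of the path, in electronic energy at ωB97M-V/def2-TZVP//B3LYP-D3(BJ)/def2-SVP in the gas phase. The step also has a reaction energy that comes to -4.5 kcal/mol between the reactant and the product, each at its lowest located minimum, in electronic energy at ωB97M-V/def2-TZVP//B3LYP-D3(BJ)/def2-SVP in the gas phase. Its geometries give a reaction energy that comes to -6.9 kcal/mol between the minima at the two ends of the path, in electronic energy at B3LYP-D3(BJ)/def2-SVP in the gas phase. The blind forecast of -3.0 kcal/mol for the reaction energy in electronic energy between the reactant and the product, each at its lowest located minimum at ωB97M-V/def2-TZVP//B3LYP-D3(BJ)/def2-SVP in the gas phase lies 1.5 kcal/mol over the calculated value and counts as a hit.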